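Read the drawing first: `Fc1cccc([N:3]=[N+:9]=[N-:8])c1.CC(=O)N[C:2](C)=[CH2:7]>>CC(=O)N[C@:2]1(C)[N:8]=[N:9][N:3](c2cccc(F)c2)[CH2:7]1`. The azide `[N-:8]=[N+:9]=[N:3]c1cccc(F)c1` carries a fluorophenyl ring on N3, and N9 and N8 complete the chain. The alkene `[CH2:7]=[C:2](C)NC(C)=O` has a methylene end, C7, and a substituted carbon, C2, which bears a methyl group and the acetamido group through its nitrogen. Two bonds form, N3-C7 and N8-C2. The second reaction keeps the azide and the methyl group and puts an acetyl group on C2 through its carbonyl carbon, giving the alkene `[CH2:7]=[C:2](C)C(C)=O`. The varied group stands directly on C2, an atom that takes a new bond.

The forecaster mistakenly reasoned that an aryl azide, which is in fact ambiphilic and acts chiefly as the acceptor towards electron-rich alkenes, should react mainly through its filled orbital and the empty orbital of the alkene. It expected the acetyl group to lower that empty orbital substantially. The forecaster thought the acetamido group would raise the alkene's filled orbital and do comparatively little to the empty one. The forecaster judged that distortion should be comparable in the two members. One would then expect the acetyl member to have the lower barrier by a clear margin.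

For the energies, what follows is electronic energy at ωB97M-V/def2-TZVP on geometries from B3LYP-D3(BJ)/def2-SVP in the gas phase, with each barrier counted from the complex of the two partners, wherever nothing else is named. On the barriers themselves, the blind forecast that the acetyl member would have the lower barrier holds: the barrier in electronic energy above the complex of the two partners at ωB97M-V/def2-TZVP//B3LYP-D3(BJ)/def2-SVP in the gas phase for the acetamido member, 27.3 kcal/mol, is higher than that for the acetyl member, 22.0 kcal/mol. Turning to the size of the gap, the blind forecast of 2.0 kcal/mol for the gap by which the acetyl member would lie below the other, both barriers taken in electronic energy above the complex of the two partners at ωB97M-V/def2-TZVP//B3LYP-D3(BJ)/def2-SVP in the gas phase, came out 3.3 kcal/mol too small. In the calculation, the barrier in electronic energy above the complex of the two partners at ωB97M-V/def2-TZVP//B3LYP-D3(BJ)/def2-SVP in the gas phase of the acetamido member lies 5.3 kcal/mol above that of the acetyl member.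

Now the two transition states. The group stands on C2. The bond to ask about next is N8-C2. In the optimised structures, N8-C2 at the transition state of the acetamido member, 2.18 Å, is shorter than that bond at the transition state of the acetyl member, 2.24 Å. The other new bond is N3-C7. The charges are IAO charges and the bond orders are of Wiberg's kind, in the IAO basis, at B3LYP-D3(BJ)/def2-SVP. The two members are about the same in the N3-C7 distance and the charge on N3, all at the transition state. Within each member, N8-C2 at the transition state of the acetamido member, 2.18 Å, is longer than N3-C7, 2.11 Å, and N8-C2 at the transition state of the acetyl member, 2.24 Å, is longer than N3-C7, 2.09 Å. Along the path, the transition state is early in both members.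

The charges on the remaining reacting atoms come next. On C2 itself, the charge on C2 at the transition state of the acetamido member, 0.11 e, is more positive than that at the transition state of the acetyl member, -0.05 e. At the methylene end, the charge on C7 at the transition state of the acetyl member, -0.21 e, is more positive than that at the transition state of the acetamido member, -0.26 e. On the azide's terminal nitrogen, the charge on N8 at the transition state of the acetamido member, -0.19 e, is more negative than that at the transition state of the acetyl member, -0.15 e. Where the step ends, the reaction energy in electronic energy between the minima at the two ends of the path at ωB97M-V/def2-TZVP//B3LYP-D3(BJ)/def2-SVP in the gas phase for the acetyl member, -26.5 kcal/mol, is lower than that for the acetamido member, -25.2 kcal/mol.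

Does the N8-C2 distance at the transition state go along with the barrier here?

In this pair the lower barrier in electronic energy above the complex of the two partners at ωB97M-V/def2-TZVP//B3LYP-D3(BJ)/def2-SVP in the gas phase goes with the longer N8-C2 distance at the transition state.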